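What happens when the dimethylsilyl group on this nitro-bearing ring changes carbon, and how high is the barrier?

That is a good thing to ask, and we can work through it slowly, beginning with the drawing: `C[SiH:4](C)[C@H:7]1[CH:2]=[CH:1][CH:8]=[C:6]1[N+](=O)[O-]>>C[SiH:4](C)[C@@:6]1([N+](=O)[O-])[CH:7]=[CH:2][CH:1]=[CH:8]1`. On the left stands a five-membered ring, and going round it we meet C7, C2, C1, C8 and C6 before we are back at C7. The silicon atom, Si4, carries two methyl groups and one hydrogen, and it is bonded to C7. C7 also holds a hydrogen of its own. Next to C7 in the ring lies C6, which carries the nitro group and no hydrogen. On the right, the ring is still five-membered, the nitro group is still on C6, and Si4 now sits on C6 as well, so C6 carries two groups and C7 is left with its one hydrogen.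

The step drawn here, read from left to right, is a [1,5]-sigmatropic shift of a silyl group around a cyclopentadiene ring.

Now compare the two sides bond by bond. Si4-C6 is a new bond. Si4-C7 breaks. In the ring, C7-C2 rises to a double bond and C8-C1 rises to a double bond, while C6-C8 drops to a single bond and C1-C2 drops to a single bond. The drawing names the bonds. The path has to tell us the rest, so let us walk along it from the left-hand structure.

What follows is electronic energy at B3LYP-D3(BJ)/def2-SVP in the gas phase wherever nothing else is named, with each barrier counted from the minimum at the reactant end of the path. Bond orders are Wiberg bond orders in the IAO basis and charges are IAO charges.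

Take Si4 and its two ring carbons, C6 and C7, and watch them. At 3% of the stretch of the path in which the bonds change the electronic energy at B3LYP-D3(BJ)/def2-SVP in the gas phase is 3.3 kcal/mol above the minimum at the reactant end of the path, with Si4-C6 at 2.66 Å (bond order 0.05), Si4-C7 at 1.98 Å (0.70).

Where does the transition state lie? The transition state comes at 59% of the stretch of the path in which the bonds change. Judged by how far the bond changes have come, the transition state is central.

How high is that transition state? The step has a barrier of 15.3 kcal/mol in electronic energy above the minimum at the reactant end of the path at B3LYP-D3(BJ)/def2-SVP in the gas phase. Right beside it stands a barrier of 13.2 kcal/mol in electronic energy above the minimum at the reactant end of the path at ωB97M-V/def2-TZVP//B3LYP-D3(BJ)/def2-SVP in the gas phase.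

What shape does the path have? The path has a single stage.

Now look again at Si4, C6 and C7. At 98% of the stretch of the path in which the bonds change the electronic energy at B3LYP-D3(BJ)/def2-SVP in the gas phase is 7.7 kcal/mol above the minimum at the reactant end of the path, with Si4-C6 at 2.00 Å (bond order 0.66), Si4-C7 at 2.61 Å (0.07).

The point at 98% of that stretch is not the path's end: its energy stands 3.1 kcal/mol above the minimum at the product end of the path. The step has a reaction energy of 4.6 kcal/mol in electronic energy between the minima at the two ends of the path at B3LYP-D3(BJ)/def2-SVP in the gas phase.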